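`C[C:4](=[CH2:7])[C:1](F)=[CH2:5].COC[CH:3]=[O:9]`

I start with the bonds. C7-C3 forms. C5-O9 forms. Those are the two new bonds, and they join the diene `[CH2:7]=[C:4](C)[C:1](=[CH2:5])F` to the aldehyde `COC[CH:3]=[O:9]`. Within the diene, C7-C4 drops to a single bond and C1-C5 drops to a single bond. Between them, C4-C1 rises to a double bond. In the aldehyde, C3-O9 drops to a single bond. I write the whole thing down as `C[C:4](=[CH2:7])[C:1](F)=[CH2:5].COC[CH:3]=[O:9]>>COC[C@H:3]1[CH2:7][C:4](C)=[C:1](F)[CH2:5][O:9]1`.

Now the shape. C7, C4, C1 and C5 come from one molecule, C3 and O9 from the other. The reacting atoms form a ring of six at the transition state, and the approach is endo. The fluorine stays on C1, the methyl group on C4, the methoxymethyl group on C3. The product is `COC[C@H]1CC(C)=C(F)CO1`.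

What is open? How high is the saddle point? From where do I count it? What does another level of theory give for the same geometries? What does a solvent model do?

I fix a convention before any number: energies are given in electronic energy at ωB97M-V/def2-TZVP//B3LYP-D3(BJ)/def2-SVP in the gas phase, unless something else is named, and a barrier is counted from the separated molecules. With that fixed, the calculation gives a barrier of 23.8 kcal/mol in electronic energy above the separated molecules at ωB97M-V/def2-TZVP//B3LYP-D3(BJ)/def2-SVP in the gas phase.

Next, the starting point of the count. I move it and find a barrier of 27.3 kcal/mol in electronic energy above the complex of the two partners at ωB97M-V/def2-TZVP//B3LYP-D3(BJ)/def2-SVP in the gas phase.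

How far apart do the two zeros lie at the level of the geometry itself? There, counted from the complex of the two partners the barrier in electronic energy at B3LYP-D3(BJ)/def2-SVP in the gas phase is 4.9 kcal/mol higher than counted from the separated molecules. One caution: in a basis of this size each partner borrows the other's basis functions once the two are close, which lowers the complex and the transition state by a few kcal/mol against the separated molecules (basis-set superposition).

Now I keep the geometries and change the level. Side by side, the barrier in electronic energy above the separated molecules in the gas phase, always with the saddle point and the minima on both sides as optimised at B3LYP-D3(BJ)/def2-SVP, comes to 17.9 kcal/mol at B3LYP-D3(BJ)/def2-SVP, 17.4 kcal/mol at B3LYP-D3(BJ)/6-31G(d), 20.1 kcal/mol at M06-2X/6-31G(d), 18.9 kcal/mol at PBE0-D3(BJ)/def2-TZVP and 23.8 kcal/mol at ωB97M-V/def2-TZVP. I take two shifts one at a time. For the one, set against B3LYP-D3(BJ)/def2-SVP, B3LYP-D3(BJ)/6-31G(d)//B3LYP-D3(BJ)/def2-SVP moves the barrier, counted from the separated molecules, by 0.5 kcal/mol, which counts as about the same, both in electronic energy in the gas phase. For the other, set against B3LYP-D3(BJ)/def2-SVP, M06-2X/6-31G(d)//B3LYP-D3(BJ)/def2-SVP raises the barrier, counted from the separated molecules, by 2.2 kcal/mol, both in electronic energy in the gas phase.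

The medium remains. I begin with toluene: going from the gas phase to a conductor-like polarizable continuum model of toluene at B3LYP-D3(BJ)/def2-SVP, in electronic energy, moves the barrier, counted from the separated molecules, by 1.0 kcal/mol, which counts as about the same. In the other model of the same solvent, going from the gas phase to the SMD (solvation model based on density) continuum model of toluene at B3LYP-D3(BJ)/def2-SVP, in electronic energy, moves the barrier, counted from the separated molecules, by 0.5 kcal/mol, which counts as about the same. Then acetonitrile: going from the gas phase to a conductor-like polarizable continuum model of acetonitrile at B3LYP-D3(BJ)/def2-SVP, in electronic energy, raises the barrier, counted from the separated molecules, by 1.9 kcal/mol. And finally, going from the gas phase to the SMD (solvation model based on density) continuum model of acetonitrile at B3LYP-D3(BJ)/def2-SVP, in electronic energy, raises the barrier, counted from the separated molecules, by 1.2 kcal/mol.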